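Let's read the step off its drawing: `O=C(c1cn[c:2]([N:1]=[N+:9]=[N-:5])[n:8]c1)C(F)(F)F>>O=C(c1cn[c:2]2[n:1][n:9][n:5][n:8]2c1)C(F)(F)F`. Which bonds have to be made, and which broken? One new bond is marked, N8-N5: the end nitrogen of the azide group, N5, closes onto N8, a nitrogen of the six-membered ring. C2 carries the azide through N1, and N8 is a neighbour of C2, so a ring closes with five atoms in it: C2, N1, N9, N5 and N8. C2-N1, drawn single on the left, gains double-bond character. Is any bond drawn as cut outright? Go through the right side atom by atom: every atom keeps its neighbours, and N8-N5 is simply added.

The step drawn here, read from left to right, is an azide-tetrazole ring closure.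

What do you want to know about it? How high is the saddle point above the reactant, where does the product side lie, and how far do those numbers differ from level to level? The saddle point and the minima on both sides were optimised at B3LYP-D3(BJ)/def2-SVP, and every other level you meet here is a single point on those geometries. What follows is electronic energy at B3LYP-D3(BJ)/def2-SVP in the gas phase wherever nothing else is named, with each barrier counted from the reactant at its lowest located minimum.

What does the climb cost? The calculation gives a barrier in electronic energy above the reactant at its lowest located minimum at B3LYP-D3(BJ)/def2-SVP in the gas phase that comes to 25.2 kcal/mol. And the two sides of the step? They are separated by a reaction energy of 8.4 kcal/mol in electronic energy between the separate, relaxed molecules of the two sides at B3LYP-D3(BJ)/def2-SVP in the gas phase.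

Now take the other levels one by one. Change the functional and keep the basis set: what comes out? This single point yields a barrier in electronic energy above the reactant at its lowest located minimum at PBE0-D3(BJ)/def2-SVP//B3LYP-D3(BJ)/def2-SVP in the gas phase that comes to 25.4 kcal/mol. For the step as a whole it has a reaction energy of 4.5 kcal/mol in electronic energy between the separate, relaxed molecules of the two sides at PBE0-D3(BJ)/def2-SVP//B3LYP-D3(BJ)/def2-SVP in the gas phase. Going from B3LYP-D3(BJ)/def2-SVP to PBE0-D3(BJ)/def2-SVP//B3LYP-D3(BJ)/def2-SVP, in electronic energy in the gas phase, moves the barrier, counted from the reactant at its lowest located minimum, by 0.2 kcal/mol, which counts as about the same.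

Next, stay with that functional and change the basis set. The calculation now arrives at a barrier in electronic energy above the reactant at its lowest located minimum at PBE0-D3(BJ)/def2-TZVP//B3LYP-D3(BJ)/def2-SVP in the gas phase that comes to 24.4 kcal/mol. Across the step you get a reaction energy of 3.1 kcal/mol in electronic energy between the separate, relaxed molecules of the two sides at PBE0-D3(BJ)/def2-TZVP//B3LYP-D3(BJ)/def2-SVP in the gas phase. Going from B3LYP-D3(BJ)/def2-SVP to PBE0-D3(BJ)/def2-TZVP//B3LYP-D3(BJ)/def2-SVP, in electronic energy in the gas phase, moves the barrier, counted from the reactant at its lowest located minimum, by 0.8 kcal/mol, which counts as about the same.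

One level is left, with a functional and a basis set of its own. What does it say? It delivers a barrier in electronic energy above the reactant at its lowest located minimum at ωB97X-D/6-311+G(d,p)//B3LYP-D3(BJ)/def2-SVP in the gas phase that comes to 25.6 kcal/mol. The step then carries a reaction energy of 4.7 kcal/mol in electronic energy between the separate, relaxed molecules of the two sides at ωB97X-D/6-311+G(d,p)//B3LYP-D3(BJ)/def2-SVP in the gas phase. Going from B3LYP-D3(BJ)/def2-SVP to ωB97X-D/6-311+G(d,p)//B3LYP-D3(BJ)/def2-SVP, in electronic energy in the gas phase, moves the barrier, counted from the reactant at its lowest located minimum, by 0.4 kcal/mol, which counts as about the same.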